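`C/[N+:9]([CH2-:3])=[CH:5]\C#N.C[C:4](C#N)=[CH2:8]>>C[N:9]1[CH2:3][CH2:8][C@@:4](C)(C#N)[C@H:5]1C#N`

`C/[N+:9]([CH2-:3])=[CH:5]\C#N.C[C:4](C=O)=[CH2:8]>>C[N:9]1[CH2:3][CH2:8][C@@:4](C)(C=O)[C@H:5]1C#N`

The pair shown is made of two reactions of a single class: from left to right as drawn, a 1,3-dipolar cycloaddition of an azomethine ylide to an alkene each time.

Both reactions start from the same ylide on the left-hand side: a nitrogen, N9, carrying a methyl group and a formal positive charge, joined to the methylene end C3 with its formal negative charge, and double-bonded to C5, which carries a cyano group. Beside it stands an alkene whose methylene end is C8 and whose other end, C4, carries a methyl group and the one group that differs. In the cyano member that group on C4 is a cyano group; in the formyl member it is a formyl group. The right-hand side of each reaction is one neutral molecule, a saturated five-membered ring with one nitrogen in it. Two bonds form, the same two in both reactions: C5-C4 and C3-C8. C4-C8 drops to a single bond. The nitrogen-carbon double bond of the ylide is a single bond in the ring. The changed group sits directly on C4, an atom whose bonds change, on both sides of the arrow: on the left on an alkene carbon, on the right on a ring carbon that also holds the methyl group and is bonded to C5 and C8.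

A difference of 1.0 kcal/mol or less is too close to call; above that, the lower reaction energy is the more negative or less positive one; structures are not part of the comparison: reactants and products are those of B3LYP-D3(BJ)/def2-SVP, and so are the harmonic frequencies; the reaction energies compared come from the single level B3LYP-D3(BJ)/def2-SVP, for the gas phase; for both members the reaction energy is taken between the separate, relaxed molecules of the two sides, right-hand side less left-hand side; in the free energies the temperature is 298.15 K and each molecule is an ideal gas at 1 atm; where two molecules become one, the free motion of two is traded for vibration in one, and the entropy so lost puts the reaction energy in free energy above the electronic one.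

The reaction energies in electronic energy are -52.5 kcal/mol (the cyano member) and -51.0 kcal/mol (the formyl member); the cyano member's reaction energy is the lower of the two, by 1.5 kcal/mol.

Taken in free energy, the reaction energy is -34.0 kcal/mol in the cyano member's case and -32.8 kcal/mol in the formyl member's: the cyano member is lower in reaction energy by 1.2 kcal/mol.

The difference, the formyl member's reaction energy less the cyano member's, is itself a reaction energy: that of a formal exchange, the formyl member's reaction run forwards and the cyano member's run backwards.

As the kind of energy changes, the cyano member's reaction energy shifts by +18.5 kcal/mol, the formyl member's by +18.2 kcal/mol; the difference between the two changes by 0.3 kcal/mol, from +1.5 kcal/mol to +1.2 kcal/mol.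

From 354 reactions of this class 381 pairs were formed and counted: 0.5 kcal/mol is the median size of a difference's change, 18.6 kcal/mol that of a reaction energy's shift; in eight pairs out of ten the change is 1.0 kcal/mol or less; a lower member can be named in electronic energy in 298 pairs: in free energy the same member is lower in 278, the other in none, and the call is too close in 20; this pair is part of that count.

For a pair of the class that was not counted, take the difference as it stands in electronic energy and use that value in free energy: eight pairs out of ten stay within 1.0 kcal/mol; in 278 of the 298 ranked pairs the lower member stays the same; for a single reaction energy the median shift is 18.6 kcal/mol, two times the difference's 0.5 kcal/mol or more; the 1.0 kcal/mol reflects how the differences scatter, not how accurate the harmonic treatment is.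

Carried over unchanged, this pair's difference would be off by 0.3 kcal/mol, within the 1.0 kcal/mol allowed; the cyano member stays the lower member, in electronic energy and in free energy.

How often such an estimate holds was counted on some computed cases of the class; for further cases it may hold less often.

The electronic reaction energies are better taken from ωB97M-V/def2-TZVP, which on the same geometries gives -60.9 kcal/mol for the cyano member and -59.4 kcal/mol for the formyl member.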